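In which ring of atoms do the bonds change in the step `C=[C:2](N)[C:6](=C)C.N[NH2:7]>>C=[C:6](C)[NH:7]N.C=[CH:2]N`, what sits at those atoms, and how far is the barrier of this step corrected, with what margin for a further step of its class?

Sorted by what happens to the bonds, this step stands with steps that start from two molecules, from a public data set, recomputed at one level, in which likewise a carbon-hydrogen bond forms, a carbon-nitrogen bond forms, a carbon-carbon bond breaks and a hydrogen-nitrogen bond breaks. The class takes in which changing bonds share an atom and leaves out all else in a structure; in size the members go up to 10 non-hydrogen atoms.

The ring in which the bonds change holds four atoms at the saddle point: C2, C6, N7 and H7. C2 and C6 belong to a diene, and C2-C6 is the single bond between its two inner carbons. C2 bears an amino group and, through a double bond, a methylene end. C6 bears a methyl group and, through a double bond, another methylene end. N7 and H7 belong to hydrazine, where N7 bears H7, one further hydrogen and the other nitrogen. In this step C2-C6 breaks and N7-H7 breaks. C2-H7 forms at the carbon that carries the amino group, and C6-N7 forms at the carbon that carries the methyl group. In one product C6 now bears N7, with the hydrogen and the other nitrogen still on it; in the other product, vinylamine, C2 now bears the former H7.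

One level throughout, B3LYP-D3(BJ)/def2-SVP, gas phase, geometries and harmonic frequencies included; in this class two molecules meet at the saddle point; each barrier is taken from the separated molecules. A barrier with zero-point energy is the electronic barrier plus the change in the energy that vibrations retain at absolute zero. This step's barrier: 67.5 kcal/mol in electronic energy, 66.9 kcal/mol with zero-point energy; the correction is -0.6 kcal/mol. Four in five of 88 counted steps of the class show a correction from -2.9 kcal/mol to -0.5 kcal/mol, median -1.9 kcal/mol; this step's correction lies inside that range. For a further step of the class: its electronic barrier less 1.9 kcal/mol, margin 1.4 kcal/mol: enough in at least four of five counted steps. Applied here the rule yields 65.6 kcal/mol, the calculation 66.9 kcal/mol; that leaves 1.3 kcal/mol, which is inside the margin.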